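The bonds that have to be made and broken are read from the reaction as drawn, `[H]/[N:5]=[CH:6]\C.C=C[CH:8]([CH:4]=C)[NH2:2]>>C=[CH:4][CH:6](C)[NH2:5].[H]/[N:2]=[CH:8]/C=C`: C6-C4 and N5-H2 form, while C8-C4 and H2-N2 break. Steps of two public data sets, computed anew, with the same pattern of forming, breaking and order-changing bonds between the same elements make up its class. One partner is ethanimine, `[H]/[N:5]=[CH:6]\C`, an open-chain imine. Its double bond joins C6, which bears a methyl group and one hydrogen, to N5, which bears one hydrogen. The other partner, `C=C[CH:8]([NH2:2])[CH:4]=C`, is a primary amine. Its carbon C8 bears one hydrogen, the amino nitrogen N2 and two vinyl groups. C4 is the inner carbon of one of these vinyl groups: it is attached to C8, bears one hydrogen and is double-bonded to an unlabelled methylene end. N2 bears H2 and a second hydrogen. Neither molecule contains a ring, and neither carries a formal charge. Two groups change partners in this step: the vinyl group with C4 as its inner carbon passes from C8 to C6, and H2 passes from N2 to N5. At the saddle point the reacting atoms form a ring of six atoms. Of these six, N5 and C6 come from the imine, and C4, C8, N2 and H2 come from the amine. C6-N5 drops to a single bond, and C8-N2 rises to a double bond. In the amine product `C=[CH:4][CH:6](C)[NH2:5]`, C6 now bears the vinyl group and N5 is an amino nitrogen. In the new imine `[H]/[N:2]=[CH:8]/C=C`, N2 bears one hydrogen, and C8 bears one hydrogen and the vinyl group that never left it. Gas phase, electronic energies, barriers from the separated molecules; the geometries come from B3LYP-D3(BJ)/def2-SVP. 60.8 kcal/mol at M06-2X/def2-TZVP, 63.3 kcal/mol at ωB97M-V/def2-TZVP: this step's barrier moves by +2.5 kcal/mol between the two. Its class, 88 steps computed alike, has a median of +1.9 kcal/mol for that change, with eight of ten from +0.4 kcal/mol to +2.6 kcal/mol: this step lies inside that span. In eight of ten or more of these steps the class's median, added to the barrier at M06-2X/def2-TZVP, gave the barrier at ωB97M-V/def2-TZVP to within 1.5 kcal/mol: on a next step of the class computed alike allow for that much. On this step itself 60.8 kcal/mol with the median added gives 62.7 kcal/mol, 0.6 kcal/mol from the 63.3 kcal/mol at ωB97M-V/def2-TZVP: within that allowance; without the median added the miss is 2.5 kcal/mol; this step is itself among the 88 steps counted.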